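`COC[N:8]([C:4](C)=[O:7])[Si:3](C)(C)C`

Si3-O7 and Si3-N8 are the two bonds you have to watch in `COC[N:8]([C:4](C)=[O:7])[Si:3](C)(C)C>>COC/[N:8]=[C:4](\C)[O:7][Si:3](C)(C)C`. As drawn, from left to right, this step is a 1,3-shift of a silyl group from nitrogen to oxygen. What is the molecule on the left? It is an amide whose nitrogen, N8, carries no hydrogen. You find three partners on N8: the carbonyl carbon C4, the methylene carbon of a methoxymethyl group, and Si3 of a trimethylsilyl group. C4 holds a methyl group as well, and O7 is joined to C4 by a double bond. And the molecule on the right? You are looking at a silyl imidate, an isomer of the molecule on the left. Which bond is new there, and which is gone? Si3 passes from N8 to O7: Si3-O7 forms and Si3-N8 breaks. What happens between the three atoms N8, C4 and O7? N8-C4 rises to a double bond, and C4-O7 drops to a single bond. On the right, then, O7 is a singly bonded oxygen that links C4 to the trimethylsilyl group, and N8 has two partners, C4 and the methylene carbon. One set of geometries, optimised at B3LYP-D3(BJ)/def2-SVP, serves both levels; by reaction energy is meant the difference between the reactant and the product, each at its lowest located minimum; the comparison is of electronic energies in the gas phase. This step's reaction energy reads 3.8 kcal/mol at M06-2X/def2-TZVP and 4.3 kcal/mol at ωB97M-V/def2-TZVP: a shift of +0.5 kcal/mol. Over 198 counted steps of this class, the median shift is +0.9 kcal/mol, with eight of ten between +0.5 kcal/mol and +1.4 kcal/mol; this step is among those counted and lies at the lower end of that span. On a further step of the class, the class's rule gives its reaction energy at ωB97M-V/def2-TZVP as the one at M06-2X/def2-TZVP plus 0.9 kcal/mol, allowing 0.5 kcal/mol, that span's farthest reach from its median; the margin tells how well the one level can stand in for the other in this class, not how accurate either is. This step by the rule: 3.8 kcal/mol plus 0.9 kcal/mol comes to 4.7 kcal/mol, where ωB97M-V/def2-TZVP gives 4.3 kcal/mol; 0.4 kcal/mol apart, inside the margin.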